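Read from the drawn structures, `[O:4]=[CH:8]O` offers a carbonyl carbon C8 that bears a hydroxyl group and a double bond to O4. Its partner `N[CH:5]=[C:7]1C[CH2:6]1` has an amino group on C5, and C5 is doubly bonded to C7, a member of a three-membered ring. Next to C7 in that ring stands C6, which carries H6. In the product `N[CH:5]([C:7]1=[CH:6]C1)[CH:8](O)[OH:4]` the two molecules are joined. C8-C5 forms, O4-H6 forms, and C6-H6 breaks. C5-C7 drops to a single bond, C7-C6 rises to a double bond inside the small ring, and C8-O4 drops to a single bond, so that C8 ends with two hydroxyl groups. At the saddle point the reacting atoms C8, C5, C7, C6, H6 and O4 form a ring of six atoms.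

The saddle point and the minima on both sides of it were optimised at B3LYP-D3(BJ)/def2-SVP; each other level enters as a single point on those geometries. Two questions are then open for this one case. How high is the barrier at each level? By how much does the number move when the level is changed?

As to convention, barriers are counted from the separated molecules; unless something else is named they are given in electronic energy, in the gas phase, at B3LYP-D3(BJ)/def2-SVP. For the geometry's own level the calculation gives a barrier in electronic energy above the separated molecules at B3LYP-D3(BJ)/def2-SVP in the gas phase that comes to 46.9 kcal/mol. The next level in the series gives a barrier in electronic energy above the separated molecules at B3LYP/def2-SVP//B3LYP-D3(BJ)/def2-SVP in the gas phase that comes to 52.6 kcal/mol. The third yields a barrier in electronic energy above the separated molecules at ωB97M-V/def2-TZVP//B3LYP-D3(BJ)/def2-SVP in the gas phase that comes to 52.5 kcal/mol.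

The shifts against the geometry's own level come next in the same order. According to the calculation, going from B3LYP-D3(BJ)/def2-SVP to B3LYP/def2-SVP//B3LYP-D3(BJ)/def2-SVP, in electronic energy in the gas phase, raises the barrier, counted from the separated molecules, by 5.7 kcal/mol. For the remaining level, going from B3LYP-D3(BJ)/def2-SVP to ωB97M-V/def2-TZVP//B3LYP-D3(BJ)/def2-SVP, in electronic energy in the gas phase, raises the barrier, counted from the separated molecules, by 5.6 kcal/mol.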